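`CC[S@H+:9][SiH2-:5]`

An ethyl group sits on sulfur S9 and two hydrogens sit on silicon Si5 in the reaction as drawn: `CC[S@H+:9][SiH2-:5]>>CC[S:9][SiH3:5]`.

The step drawn here, read from left to right, is a shift of a hydrogen from sulfur to silicon in the Lewis adduct of a silylene with a single thiol molecule, the second half of the insertion into the S-H bond, computed in the gas phase.

What stands on each side? The left side is one molecule, `CC[SH+:9][SiH2-:5]`, with a formal positive charge on S9, a formal negative charge on Si5, and H9 attached to S9. The right side is one neutral molecule, `CC[S:9][SiH3:5]`, whose S9 and Si5 carry no formal charge.

Which bonds change? Si5-H9 is the new bond on the product side, and S9-H9 is gone. The two bonds share the atom H9.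

How many hydrogens does each reacting atom bear on the right? Si5 bears three, the former H9 among them, and S9 bears none.

Is a configuration marked? The left structure marks one at S9; the right structure marks none at that atom.

A reaction energy here is the product side's energy less the reactant side's, taken between the reactant and the product, each at its lowest located minimum; the level is B3LYP-D3(BJ)/def2-SVP in the gas phase, for geometries and harmonic frequencies too; throughout this class one molecule becomes another. A correction of +0.8 kcal/mol leads from this step's reaction energy of -42.7 kcal/mol in electronic energy to -41.9 kcal/mol with zero-point energy. Every vibration keeps some energy even at absolute zero, its zero-point energy, and the correction is the change of that energy; the number of molecules stays the same, so no free motion is traded for vibration: the correction comes from vibrations that have grown stiffer or softer. For the 17,607 computed steps of whatever class in which one molecule becomes another, the largest with 26 non-hydrogen atoms, 0.0 kcal/mol is the median correction, and from -0.9 kcal/mol to +1.9 kcal/mol lie four in five; so the rule by the count of molecules reads, for a step of no known class: its electronic reaction energy unchanged, with 1.9 kcal/mol as the margin. Narrowed to this class (141 counted steps) the median correction is +0.8 kcal/mol and four in five fall between +0.7 kcal/mol and +1.0 kcal/mol; the step told here stands inside that range. For a further step of the class: add 0.8 kcal/mol to its electronic reaction energy to obtain the one with zero-point energy; margin 0.2 kcal/mol (how far that range reaches from its median: at least four in five of the counted steps stay within that margin); what the margin covers is the correction's spread, not the error of a reaction energy. Worked on this step, the rule by the count of molecules keeps -42.7 kcal/mol; the calculation has -41.9 kcal/mol; the two lie 0.8 kcal/mol apart, inside the count's margin of 1.9 kcal/mol. The class's rule on this step: -42.7 kcal/mol plus 0.8 kcal/mol gives -41.9 kcal/mol, which is the computed value to the tenth; here the class's rule comes nearer.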